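Look at `C=[N:2][N@@H+:5]([O-:8])[CH:9]=C` with me and read off what sits on the reacting atoms. N5 carries four things: a hydrogen, the oxide oxygen O8, the vinyl carbon C9 and the imine nitrogen N2. N5 is drawn with a positive formal charge, O8 with a negative one. C9 is one end of a vinyl group, and N2 is doubly bonded to a terminal methylene carbon. Now look at the product, `C=[N:2][NH:5][O:8][CH:9]=C`. What has changed? The vinyl group has left nitrogen and sits on oxygen. So C9-O8 forms, N5-C9 breaks, and both formal charges are gone. N5 keeps its hydrogen, its link to O8 and its link to N2.

Which atoms must come close for this to happen? C9 has to reach O8 while it is still held by N5, and O8 is itself bonded to N5. At the saddle point, then, N5, O8 and C9 form a ring of three atoms. N2 stands outside that ring, attached to N5.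

The saddle point and the minima on both sides of it were optimised at B3LYP-D3(BJ)/def2-SVP in the gas phase. Every other level you meet today is a single point on those structures.

That leaves you with open questions. How high is the barrier for moving a vinyl carbon from nitrogen to the neighbouring oxygen? What does each of the other levels give for it? And what does the step release or cost from one end of the path to the other?

Before any energy, one convention: unless something else is named, an energy here is an electronic energy at B3LYP-D3(BJ)/def2-SVP in the gas phase, and a barrier is counted from the minimum at the reactant end of the path.

Now the barriers, all four side by side: with the saddle point and the minima on both sides kept as optimised at B3LYP-D3(BJ)/def2-SVP, the barrier in electronic energy above the minimum at the reactant end of the path in the gas phase comes to 37.8 kcal/mol at B3LYP-D3(BJ)/def2-SVP, 37.8 kcal/mol at B3LYP/def2-SVP, 34.7 kcal/mol at M06-2X/def2-TZVP and 36.3 kcal/mol at ωB97M-V/def2-TZVP.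

And the two ends of the path? At the level of the geometry the product side comes out with a reaction energy of -20.9 kcal/mol in electronic energy between the minima at the two ends of the path at B3LYP-D3(BJ)/def2-SVP in the gas phase. With the dispersion correction left off, you get a reaction energy of -21.9 kcal/mol in electronic energy between the minima at the two ends of the path at B3LYP/def2-SVP//B3LYP-D3(BJ)/def2-SVP in the gas phase. The next level returns a reaction energy of -21.5 kcal/mol in electronic energy between the minima at the two ends of the path at M06-2X/def2-TZVP//B3LYP-D3(BJ)/def2-SVP in the gas phase. The fourth yields a reaction energy of -20.0 kcal/mol in electronic energy between the minima at the two ends of the path at ωB97M-V/def2-TZVP//B3LYP-D3(BJ)/def2-SVP in the gas phase.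

Now set each barrier against that of the geometry's own level, keeping the order of levels as before. To begin, in electronic energy in the gas phase, the change from B3LYP-D3(BJ)/def2-SVP to B3LYP/def2-SVP//B3LYP-D3(BJ)/def2-SVP moves the barrier, counted from the minimum at the reactant end of the path, by 0.0 kcal/mol, which counts as about the same. Next, in electronic energy in the gas phase, the change from B3LYP-D3(BJ)/def2-SVP to M06-2X/def2-TZVP//B3LYP-D3(BJ)/def2-SVP lowers the barrier, counted from the minimum at the reactant end of the path, by 3.1 kcal/mol. And for the remaining level, in electronic energy in the gas phase, the change from B3LYP-D3(BJ)/def2-SVP to ωB97M-V/def2-TZVP//B3LYP-D3(BJ)/def2-SVP lowers the barrier, counted from the minimum at the reactant end of the path, by 1.5 kcal/mol.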